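We begin at the reactant end of the path and put the reaction on the board: `C/[N:5]=[CH:3]/[CH:4]=[C:9](/c1cccc(Cl)c1)[CH3:1]>>C[NH:5]/[CH:3]=[CH:4]\[C:9](c1cccc(Cl)c1)=[CH2:1]`. The step drawn here, read from left to right, is a [1,5] sigmatropic shift of hydrogen from a methyl group, cis to the imine carbon and facing the lone pair of nitrogen, to the nitrogen of a 1-azadiene, giving a dienamine.

Let us read the left-hand structure atom by atom. N5 carries a methyl group and is double-bonded to C3. C3 is joined to C4, and C4 is double-bonded to C9. C9 carries two groups: a benzene ring with a chlorine at the meta position, and the methyl carbon C1. C1 holds three hydrogens, and the one named H1 is the atom we follow.

Now we turn to the right-hand structure. There the former H1 is bonded to N5, so H1-N5 forms and H1-C1 breaks. The drawing also moves the double bonds: C1-C9 rises to a double bond, C9-C4 drops to a single bond, C4-C3 rises to a double bond, and C3-N5 drops to a single bond. C1, C9, C4, C3 and N5 make an unbroken chain of five atoms, and H1 travels from one end of that chain to the other. The chlorine-bearing ring and the methyl group on N5 keep their bonds as drawn.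

We want three things from the path: where the transition state lies, how far the bond changes have come there, and how high it stands. Two conventions go on the board. Unless the sentence names something else, read every energy as electronic energy at B3LYP-D3(BJ)/def2-SVP in the gas phase and every barrier as measured from the minimum at the reactant end of the path. For the bonds, the bond orders are of Wiberg's kind, in the IAO basis. Along the path the bonds change in one stage.

On the climb, the pair to watch is H1-N5 and H1-C1. 24% into the stretch of the path in which the bonds change, the electronic energy at B3LYP-D3(BJ)/def2-SVP in the gas phase stands at 15.9 kcal/mol above the minimum at the reactant end of the path; H1-N5 is 1.62 Å long (bond order 0.15), H1-C1 is 1.14 Å long (0.76).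

Where does the transition state lie? The transition state is reached at 44% of the stretch of the path in which the bonds change.

How far have the bond changes come there? Judged by how far the bond changes have come at the transition state, 52% on average (under 40% early, over 60% late), the transition state is central; the per cent of the stretch says where it lies on the way, which is another measure.

How high does the energy stand at that point? The calculation finds a barrier that comes to 24.5 kcal/mol above the minimum at the reactant end of the path, in electronic energy at B3LYP-D3(BJ)/def2-SVP in the gas phase. Next to it we write a barrier that comes to 27.8 kcal/mol above the minimum at the reactant end of the path, in electronic energy at ωB97M-V/def2-TZVP//B3LYP-D3(BJ)/def2-SVP in the gas phase.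

Where do H1-N5 and H1-C1 stand at the close of the stretch in which the bonds change? 100% into the stretch of the path in which the bonds change, the electronic energy at B3LYP-D3(BJ)/def2-SVP in the gas phase stands at 8.9 kcal/mol above the minimum at the reactant end of the path; H1-N5 is 1.02 Å long (bond order 0.83), H1-C1 is 1.94 Å long (0.05). The path goes on beyond the point at 100% of that stretch: the energy there is still 6.4 kcal/mol above the minimum at the product end of the path. Between the two minima, the calculation gives a reaction energy that comes to 2.5 kcal/mol between the minima at the two ends of the path, in electronic energy at B3LYP-D3(BJ)/def2-SVP in the gas phase.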